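Seeing this reaction, the forecaster thought of a cycloreversion: a four-membered ring that would fall apart into two molecules. Look at what it looked at, class. Here is the ring with its labels, `C[C@H:7]1[CH2:6][C:8](=O)[O:2]1`, and here are the two products, `C[CH:7]=[O:2]` and `O=[C:8]=[CH2:6]`. What do you see? Four ring atoms: O2, C8, C6 and C7. C7 carries the methyl group and C8 carries the carbonyl oxygen. Two bonds must break, C6-C7 and O2-C8. In the products C6-C8 rises to a double bond and C7-O2 rises to a double bond.

Which bond would give way more easily? The forecaster reasoned that the saddle point would carry separated charge. It expected O2-C8 to stretch the further of the two, since the acyl fragment should be the better cation and the alkoxide end the better anion. It argued that the pull toward the ketene cumulene should loosen that same bond as well. To the forecaster, C6-C7 should stretch only moderately. It guessed a length for each of the two bonds on that reasoning.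

What would all this cost? The forecaster reasoned that two single bonds would have to break while the two new pi systems would repay only part of the price at the saddle point. It inferred a figure for the barrier from that. And what shape would the saddle point have? The forecaster concluded that both bonds would be substantially but incompletely broken and that the transition state would be central.

Now let us turn to the calculation. Energies are given in electronic energy at ωB97M-V/def2-TZVP//B3LYP-D3(BJ)/def2-SVP in the gas phase, unless something else is named, and a barrier is counted from the reactant at its lowest located minimum. How far apart do the two sides lie? The balance comes out as a reaction energy in electronic energy between the separate, relaxed molecules of the two sides at ωB97M-V/def2-TZVP//B3LYP-D3(BJ)/def2-SVP in the gas phase that comes to 31.4 kcal/mol. And the climb? The calculation gives a barrier of 56.8 kcal/mol in electronic energy above the reactant at its lowest located minimum at ωB97M-V/def2-TZVP//B3LYP-D3(BJ)/def2-SVP in the gas phase. The blind forecast of 45.0 kcal/mol for the barrier in electronic energy above the reactant at its lowest located minimum at ωB97M-V/def2-TZVP//B3LYP-D3(BJ)/def2-SVP in the gas phase lies 11.8 kcal/mol under the calculated value.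

Move on to the ring bonds. Take the carbon-carbon bond. The path opens with C6-C7 measuring 1.54 Å at the reactant end of the path, and the saddle point has C6-C7 measuring 2.32 Å at the transition state. The forecast of 1.90 Å for C6-C7 is 0.42 Å shorter than the calculated value.

Now the carbon-oxygen bond, the one joining the ring oxygen to the carbonyl carbon. Here the path opens with O2-C8 measuring 1.37 Å at the reactant end of the path, and the saddle point has O2-C8 measuring 1.70 Å at the transition state. The forecast of 2.10 Å for O2-C8 is 0.40 Å longer than the calculated value.

The last question is the look of the transition state. To answer it you need a yardstick: the charges are IAO charges and the bond orders are of Wiberg's kind, in the IAO basis, at B3LYP-D3(BJ)/def2-SVP. Start with the two bonds that break. The optimised structure has a bond order of 0.35 for C6-C7 at the transition state and a bond order of 0.52 for O2-C8. C6-C7 has covered 65% of the way to its product bond order, and O2-C8 has covered 52% of the way to its product bond order. The two breaking bonds have made 59% of their change in bond order on average. What of the two bonds on their way to double bonds? They stand at a bond order of 1.37 for C6-C8 and a bond order of 1.40 for C7-O2. Alongside these you can set a synchronicity of 0.89 at the transition state. How many stages does the path have? The path runs in one stage. The blind forecast that the transition state would be central holds: this is a central transition state.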